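`N#CC[N:2]=[N+:3]=[N-:4].C/[CH:8]=[CH:9]/[N+](=O)[O-]`

Start with the bonds, and take them by their labels. N2-C8 forms and N4-C9 forms; these two are the new bonds of the step. The partners are the azide `N#CCN=[N+]=[N-]` and the nitroalkene `C/C=C/[N+](=O)[O-]`, and with labels the whole reaction reads `N#CC[N:2]=[N+:3]=[N-:4].C/[CH:8]=[CH:9]/[N+](=O)[O-]>>C[C@H:8]1[N:2](CC#N)[N:3]=[N:4][C@@H:9]1[N+](=O)[O-]`.

Where do the labelled atoms sit? N2 is the azide nitrogen that carries the cyanomethyl group, N3 is the middle nitrogen, and N4 is the terminal one. C8 is the alkene carbon with the methyl group, and C9 is the one with the nitro group. You can read the pairing straight off the product `C[C@H:8]1[N:2](CC#N)[N:3]=[N:4][C@@H:9]1[N+](=O)[O-]`: the substituted nitrogen ends up next to the methyl-bearing carbon, and the terminal nitrogen next to the nitro-bearing carbon.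

What else changes as drawn? C8-C9 drops to a single bond, and N2-N3 drops to a single bond too. The product is a ring of three nitrogens and two carbons. And at the saddle point? There the reacting atoms N2, N3, N4, C9 and C8 form a ring of five atoms.

Now you need to know where the structures come from. The saddle point and the minima on both sides were optimised once, and each further level is a single point on those structures. For the conventions, the level is B3LYP-D3(BJ)/def2-SVP in the gas phase and the energies are given in electronic energy, unless something else is named; a barrier is counted from the separated molecules.

Here are the questions to keep open. How high is the barrier at the level of the geometry? What does each of the three further levels make of it? How much energy does the ring closure release at each?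

The barriers come first: keeping the structures of the saddle point and of the minima on both sides as B3LYP-D3(BJ)/def2-SVP gave them, the barrier in electronic energy above the separated molecules in the gas phase is 11.5 kcal/mol at B3LYP-D3(BJ)/def2-SVP, 15.1 kcal/mol at M06-2X/6-311+G(d,p), 13.7 kcal/mol at M06-2X/6-31G(d) and 19.6 kcal/mol at ωB97X-D/def2-TZVP.

Next, the reaction energies, in the same order of levels. The level of the geometry yields a reaction energy of -26.6 kcal/mol in electronic energy between the separate, relaxed molecules of the two sides at B3LYP-D3(BJ)/def2-SVP in the gas phase. Then you meet a reaction energy of -29.5 kcal/mol in electronic energy between the separate, relaxed molecules of the two sides at M06-2X/6-311+G(d,p)//B3LYP-D3(BJ)/def2-SVP in the gas phase. After that comes a reaction energy of -32.4 kcal/mol in electronic energy between the separate, relaxed molecules of the two sides at M06-2X/6-31G(d)//B3LYP-D3(BJ)/def2-SVP in the gas phase. The fourth entry is a reaction energy of -26.2 kcal/mol in electronic energy between the separate, relaxed molecules of the two sides at ωB97X-D/def2-TZVP//B3LYP-D3(BJ)/def2-SVP in the gas phase.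

How does each barrier stand against that of the geometry's own level? Take the levels one at a time again. To begin, going from B3LYP-D3(BJ)/def2-SVP to M06-2X/6-311+G(d,p)//B3LYP-D3(BJ)/def2-SVP, in electronic energy in the gas phase, raises the barrier, counted from the separated molecules, by 3.6 kcal/mol. Likewise, going from B3LYP-D3(BJ)/def2-SVP to M06-2X/6-31G(d)//B3LYP-D3(BJ)/def2-SVP, in electronic energy in the gas phase, raises the barrier, counted from the separated molecules, by 2.1 kcal/mol. And for the remaining level, going from B3LYP-D3(BJ)/def2-SVP to ωB97X-D/def2-TZVP//B3LYP-D3(BJ)/def2-SVP, in electronic energy in the gas phase, raises the barrier, counted from the separated molecules, by 8.1 kcal/mol.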